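`C/[CH:7]=[CH:1]/[CH2:8][CH2:3]/[CH:5]=[CH:2]/c1ccccn1`

Six carbon atoms make up the ring in which everything happens: C7, C1, C8, C3, C5 and C2. In the reactant `C/[CH:7]=[CH:1]/[CH2:8][CH2:3]/[CH:5]=[CH:2]/c1ccccn1` they lie in an open chain. C7 bears a methyl group and is doubly bonded to C1. C1 is joined to the methylene carbon C8, C8 to the methylene carbon C3, and C3 to C5. C5 is doubly bonded to C2, and C2 carries the pyridyl ring. The two ends of the chain, C7 and C2, have no bond between them.

What has to change to reach the product `C[C@@H:7]([CH:1]=[CH2:8])[C@H:2](c1ccccn1)[CH:5]=[CH2:3]`? C7-C2 forms, which links the methyl-bearing carbon to the pyridyl-bearing carbon. C8-C3 breaks, the link between the two methylene carbons. C7-C1 drops to a single bond, and so does C5-C2. C1-C8 rises to a double bond, and C3-C5 likewise. C8 and C3 end as the terminal carbons of two vinyl groups, while C7 and C2 become stereocentres. At the transition state the reacting atoms form a ring of six atoms in a boat shape.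

Three questions are open. Does the breaking of one sigma bond go along with the making of the other, or does one of them move while the other waits? Where along the way does the top of the energy profile lie? And how high is it?

Two conventions are needed for the walk along the path. For the bonds, the bond orders are of Wiberg's kind, in the IAO basis and the charges are IAO charges. For the heights, energies are given in electronic energy at B3LYP-D3(BJ)/def2-SVP in the gas phase, unless something else is named, and a barrier is counted from the minimum at the reactant end of the path.

The place to look is the pair of contacts across the ring, the one closing between C7 and C2 and the one opening between C8 and C3. In the optimised path, 50% into the stretch of the path in which the bonds change, the electronic energy at B3LYP-D3(BJ)/def2-SVP in the gas phase stands at 38.4 kcal/mol above the minimum at the reactant end of the path; C7-C2 is 2.35 Å long (bond order 0.32), C8-C3 is 2.41 Å long (0.29).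

Where does the summit stand relative to this point? According to the calculation, the transition state comes at 51% of the stretch of the path in which the bonds change.

How high is that summit? The climb comes out as a 38.5 kcal/mol barrier in electronic energy above the minimum at the reactant end of the path at B3LYP-D3(BJ)/def2-SVP in the gas phase. A single-point energy on the same geometries yields a 46.7 kcal/mol barrier in electronic energy above the minimum at the reactant end of the path at ωB97M-V/def2-TZVP//B3LYP-D3(BJ)/def2-SVP in the gas phase.

Beyond the top, the same two contacts are again what to watch, together with the height that remains. On the product side, 74% into the stretch of the path in which the bonds change, the electronic energy at B3LYP-D3(BJ)/def2-SVP in the gas phase stands at 34.2 kcal/mol above the minimum at the reactant end of the path; C7-C2 is 2.06 Å long (bond order 0.61), C8-C3 is 2.66 Å long (0.08).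

There remains the question of sequence between the two sigma bonds. Is there a pause between their changes? The computed profile shows that along the path the bonds change in one stage. As for which of them moves when, along the path C8-C3 changes before C7-C2.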